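Start with the groups around the reacting atoms in this step as drawn: `CC(=O)O[C:11]1=[CH:1][C@H:9]2[CH2:5][CH2:10][C@@H:3]1[C:4](C#N)=[C:7]2C#N>>CC(=O)O[c:11]1[cH:1][cH:9][c:7](C#N)[c:4](C#N)[cH:3]1.[CH2:5]=[CH2:10]`. As drawn, from left to right, this step is a retro-Diels-Alder loss of an alkene from a bicyclooctadiene to an arene. Which bonds must go? C9-C5 and C3-C10 break, and each of them starts at a ring carbon that carries one hydrogen. What sits beside those two carbons? C3 is flanked by C11, which carries the ester group through its oxygen, and by C4, which carries a cyano group. C9 is flanked by C7, with the other cyano group, and by C1, which carries a hydrogen and nothing else. C5 and C10 are plain methylene carbons. Now count the ring: C11, C1, C9, C7, C4 and C3 make six atoms, and C5 and C10 bridge it between C9 and C3. C10-C5 rises to a double bond. The two bridge carbons leave as `C=C`, and the six-membered ring remains as `CC(=O)Oc1ccc(C#N)c(C#N)c1`.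

What would you make of this from the structures alone? The forecaster reasoned that two sigma bonds must stretch before the new ring repays anything. It thought this stretching would make the step costly. The growing ring and the polarisation by the cyano groups and the ester oxygen should ease the transition state. For the reaction energy, the forecaster argued that the new ring would more than repay the two lost sigma bonds. It expected a clearly downhill step on electronic energy alone.

For the energies that come next, the level is ωB97M-V/def2-TZVP//B3LYP-D3(BJ)/def2-SVP in the gas phase and the energies are given in electronic energy, unless something else is named; a barrier is counted from the reactant at its lowest located minimum. How high is the climb? The calculation finds a barrier in electronic energy above the reactant at its lowest located minimum at ωB97M-V/def2-TZVP//B3LYP-D3(BJ)/def2-SVP in the gas phase that comes to 37.1 kcal/mol. The blind forecast of 39.0 kcal/mol for the barrier in electronic energy above the reactant at its lowest located minimum at ωB97M-V/def2-TZVP//B3LYP-D3(BJ)/def2-SVP in the gas phase was 1.9 kcal/mol too high, which counts as a hit.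

Where else can the count begin? The path has a minimum of its own at the reactant end, and from there the step has a barrier in electronic energy above the minimum at the reactant end of the path at ωB97M-V/def2-TZVP//B3LYP-D3(BJ)/def2-SVP in the gas phase that comes to 37.1 kcal/mol.

Now keep the geometries and change the level. With the saddle point and the minima on both sides kept as optimised at B3LYP-D3(BJ)/def2-SVP, the barrier in electronic energy above the reactant at its lowest located minimum in the gas phase comes to 30.9 kcal/mol at B3LYP-D3(BJ)/def2-SVP, 28.3 kcal/mol at B3LYP-D3(BJ)/def2-TZVP, 36.4 kcal/mol at M06-2X/6-31G(d), 37.5 kcal/mol at ωB97X-D/def2-TZVP and 37.1 kcal/mol at ωB97M-V/def2-TZVP. How far does each move from the geometry's own level? Set against B3LYP-D3(BJ)/def2-SVP, B3LYP-D3(BJ)/def2-TZVP//B3LYP-D3(BJ)/def2-SVP lowers the barrier, counted from the reactant at its lowest located minimum, by 2.6 kcal/mol, both in electronic energy in the gas phase. Next, set against B3LYP-D3(BJ)/def2-SVP, M06-2X/6-31G(d)//B3LYP-D3(BJ)/def2-SVP raises the barrier, counted from the reactant at its lowest located minimum, by 5.5 kcal/mol, both in electronic energy in the gas phase. Lastly, set against B3LYP-D3(BJ)/def2-SVP, ωB97X-D/def2-TZVP//B3LYP-D3(BJ)/def2-SVP raises the barrier, counted from the reactant at its lowest located minimum, by 6.6 kcal/mol, both in electronic energy in the gas phase.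

Where does the step lead? The path shows a 3.6 kcal/mol reaction energy in electronic energy between the minima at the two ends of the path at ωB97M-V/def2-TZVP//B3LYP-D3(BJ)/def2-SVP in the gas phase. The same path has a -0.4 kcal/mol reaction energy in electronic energy between the minima at the two ends of the path at B3LYP-D3(BJ)/def2-SVP in the gas phase. The step ends on an 8.4 kcal/mol reaction energy in electronic energy between the separate, relaxed molecules of the two sides at ωB97M-V/def2-TZVP//B3LYP-D3(BJ)/def2-SVP in the gas phase. The blind forecast of -25.0 kcal/mol for the reaction energy in electronic energy between the separate, relaxed molecules of the two sides at ωB97M-V/def2-TZVP//B3LYP-D3(BJ)/def2-SVP in the gas phase was 33.4 kcal/mol too low.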